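How high is the barrier to closing the new ring in the following step, and what energy separates its two sides? `CC(C)CNC(=O)c1c(-c2ccc(COC(=O)c3ccc([N+](=O)[O-])c(OC[CH:4]=[CH2:7])[c:6]3)cc2)oc2ccccc12>>CC(C)CNC(=O)c1c(-c2ccc(COC(=O)c3ccc([N+](=O)[O-])c4[c:6]3[CH2:7][CH:4]CO4)cc2)oc2ccccc12`

The answer begins with the structures. In the reactant, C6 is the aryl ring carbon that carries the radical. It stands between the ring carbon bearing the ester group and the ring carbon bearing the allyloxy oxygen. The nitro group stands on the neighbouring ring carbon on the far side of that oxygen-bearing carbon. C7 is the terminal methylene of the allyl group, doubly bonded to C4.

Comparing the two drawn sides, C7-C6 forms and C7-C4 becomes single. No bond breaks as drawn. The product carries a new six-membered ring that includes the oxygen. In the product, C4 carries the radical.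

The drawing shows a six-membered ring closure by an aryl radical onto an allyl group.

Which distances describe the transition state? It shows C7-C6 measuring 2.33 Å at the transition state and a C7-C4 distance of 1.35 Å in the transition structure. For comparison, the alkene bond shows C7-C4 at 1.32 Å at the reactant end of the path. The closed ring shows C7-C6 measuring 1.52 Å at the product end of the path and a C7-C4 distance of 1.48 Å at the product end.

What remains is the energy. For these numbers, gas-phase electronic energy is meant, counted from the minimum on the reactant side. Energies and structures are those of a neural network potential, OrbMol v2. Ring closure has a barrier of 3.8 kcal/mol. For the step as a whole, the computation gives a reaction energy of -38.0 kcal/mol, between the two end minima. The path was traced from one initial conformer. The potential imitates ωB97M-V with def2-TZVPD.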